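Look at the drawing: `Clc1c(cccc1)[C@@H]([N:3](CCC)CCC[CH2:5][Br:7])c1ccnc(Nc2ccc(C#N)cc2)n1>>c1cc(ccc1Nc1nccc([C@H]([N+:3]2(CCC)CCC[CH2:5]2)c2ccccc2Cl)n1)C#N.[Br-:7]`. The forecaster thought at once of the lone pair on N3, which would attack C5 from the back and expel bromide. The drawing shows a displacement of bromide by an amine of the same chain, which closes a ring. In the drawing, C5 stands at the end of a four-carbon chain on N3, so N3-C5 forms, a five-membered ring closes and C5-Br7 breaks.

The forecaster reasoned that a neutral reactant would become an ion pair in the gas phase. That separation of charge should be costly, and the forecaster argued that the step would depend entirely on the attraction between the ammonium centre and the departing bromide. Closing a five-membered ring should help, and the four-carbon tether should allow a nearly collinear approach. Against this, the forecaster judged N3 to be a poor nucleophile. Its propyl group and its large neighbouring carbon, with a chlorinated phenyl ring and a pyrimidine ring, should make four-coordinate nitrogen harder to reach. The forecaster thought that those aryl rings would also reduce the donor strength of the nitrogen. On balance it expected a barrier somewhat above that of a simple amine closing the same ring. For the geometry, the forecaster pictured a late, charge-separated transition state. It expected C5-Br7 to be strongly stretched there. It expected N3-C5 to be substantially formed and to stay longer than in the product.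

Now for the calculation. The neural network potential OrbMol v2 produced energies and coordinates. Barriers start from the starting minimum, in gas-phase electronic energy. The ring closure comes with a barrier that comes to 24.4 kcal/mol. The blind guess of 25.0 kcal/mol for the barrier proved 0.6 kcal/mol too high. The step as drawn carries a 3.7 kcal/mol reaction energy between the minima at either end, where the products lie together as an ion pair. The barrier rests on a single starting conformer.

Next come the two changing bonds. GFN2-xTB yielded the bond orders, of Wiberg's kind. The saddle point has a bond order of 0.32 for N3-C5 in the transition structure and a bond order of 0.53 for C5-Br7. Turning to the carbon-bromine distance, the optimised reactant has a C5-Br7 separation of 1.96 Å at the reactant end of the path, and the saddle point has C5-Br7 measuring 2.53 Å in the transition structure. The forecast of 2.55 Å for C5-Br7 was 0.02 Å too long. For the new ring bond, the product has N3-C5 measuring 1.54 Å at the end of the path, and the saddle point shows N3-C5 of length 2.09 Å in the transition state. The guess of 2.05 Å for N3-C5 came out 0.04 Å too short. The potential stands in for ωB97M-V in def2-TZVPD. The reaction energy is uphill only because nothing solvates the ions in the gas phase: in a polar solvent such a ring closure runs downhill, to the ammonium salt.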